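`O=[c:8]1[o:9][c:1](-c2ccc(-c3cccnc3)o2)[n:7][s:5]1`

You are looking for two bonds that have to break, C1-O9 and S5-C8, in this reaction: `O=[c:8]1[o:9][c:1](-c2ccc(-c3cccnc3)o2)[n:7][s:5]1>>O=[C:8]=[O:9].c1cncc(-c2ccc([C:1]#[N+:7][S-:5])o2)c1`. The step drawn here, read from left to right, is a loss of carbon dioxide from a 1,3,4-oxathiazol-2-one to a nitrile sulfide.

Where do those two bonds sit? The reactant, `O=[c:8]1[o:9][c:1](-c2ccc(-c3cccnc3)o2)[n:7][s:5]1`, is built on a five-membered ring that carries a carbonyl oxygen outside the ring. Now take the labels: C8 bears that carbonyl oxygen and is bonded to O9 and S5, O9 is bonded to C1, C1 is double-bonded to N7, and N7 is bonded to S5. What else sits at the reacting atoms? C8 has no further group, and neither N7 nor S5 carries one. C1 bears a furan ring, joined through a carbon next to the furan oxygen. The other carbon next to that oxygen carries a pyridine ring, attached two bonds away from the pyridine nitrogen.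

Now look at the product side, where you find two molecules. One is carbon dioxide, `O=[C:8]=[O:9]`, made up of C8, O9 and the former carbonyl oxygen. C8-O9, a single bond in the ring, rises to a double bond. The other is the nitrile sulfide `[S-:5][N+:7]#[C:1]c1ccc(-c2cccnc2)o1`, in which C1, N7 and S5 form an open chain on the furan ring. C1-N7 is drawn as a triple bond there. N7 bears a formal positive charge and S5 a formal negative charge. And which bonds are new? Neither product joins two atoms that were unbonded in the reactant.

All energies are electronic energies in the gas phase; each reaction energy is taken between the separate, relaxed molecules of the two sides; one set of geometries, optimised at B3LYP-D3(BJ)/def2-SVP, serves both levels. This step's reaction energy is 17.3 kcal/mol at M06-2X/def2-TZVP and 22.1 kcal/mol at ωB97M-V/def2-TZVP: the reaction energy shifts by +4.8 kcal/mol. For this class (261 counted steps), the shift has its median at +4.7 kcal/mol; +4.4 kcal/mol to +5.0 kcal/mol holds eight of ten; among those counted, this step lies inside that span. As to a further step of the class, add 4.7 kcal/mol to its reaction energy at M06-2X/def2-TZVP to estimate the one at ωB97M-V/def2-TZVP, with a margin of 0.3 kcal/mol (how far that span reaches from its median); what the margin covers is the shift's spread among the counted steps, not the error of either level. On this step: 17.3 kcal/mol plus 4.7 kcal/mol gives 22.0 kcal/mol; the calculation at ωB97M-V/def2-TZVP has 22.1 kcal/mol, 0.1 kcal/mol away, inside the margin.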